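Look first at the ring of atoms in which the bonds change, and read it from the step itself: `[N-:1]=[N+:7]=[O:3].CC(C)(C)O/[CH:5]=[CH:2]\C>>CC(C)(C)O[C@@H:5]1[O:3][N:7]=[N:1][C@@H:2]1C`. Which atoms belong to it? On the left stands a chain of three atoms, with N7 in the middle, N1 at one end and O3 at the other. The second molecule is the alkene: C5 carries the tert-butoxy group through its oxygen, and C2 carries a methyl group. The step drawn here, read from left to right, is a 1,3-dipolar cycloaddition of nitrous oxide to an alkene.

What has to change? O3-C5 forms and N1-C2 forms, so two new bonds join the two molecules. C5-C2 drops to a single bond, and O3-N7 drops to a single bond. At the saddle point, the reacting atoms O3, N7, N1, C2 and C5 form a ring of five.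

That saddle point and the minima on both sides of it were optimised at B3LYP-D3(BJ)/def2-SVP in gas phase. Every other level you meet here is a single point on those geometries. So what is open? How high is the barrier at the geometry's own level? What does each of the other levels do to that number? And what becomes of the reaction energy? You need one convention before any number: what follows is electronic energy at B3LYP-D3(BJ)/def2-SVP in the gas phase, with each barrier counted from the separated molecules, wherever nothing else is named.

Start with the shifts. What does the first of the other levels do? From B3LYP-D3(BJ)/def2-SVP to B3LYP/6-31G(d)//B3LYP-D3(BJ)/def2-SVP the barrier, counted from the separated molecules, rises by 3.2 kcal/mol; both barriers are in electronic energy in the gas phase. And the second? From B3LYP-D3(BJ)/def2-SVP to B3LYP/def2-SVP//B3LYP-D3(BJ)/def2-SVP the barrier, counted from the separated molecules, rises by 5.3 kcal/mol; both barriers are in electronic energy in the gas phase.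

Now you can have the barriers themselves, in the same order of levels, with the geometry's own level at the head. On the geometries optimised at B3LYP-D3(BJ)/def2-SVP, the saddle point's and those of the minima on both sides, the barrier in electronic energy above the separated molecules in the gas phase comes to 19.2 kcal/mol at B3LYP-D3(BJ)/def2-SVP, 22.4 kcal/mol at B3LYP/6-31G(d) and 24.5 kcal/mol at B3LYP/def2-SVP.

What about the two sides of the step, the separate reactants and the product? Ask for the reaction energy level by level, in the same order. Begin with the level of the geometry, where the calculation finds a reaction energy that comes to -12.3 kcal/mol in electronic energy between the separate, relaxed molecules of the two sides at B3LYP-D3(BJ)/def2-SVP in the gas phase. The next level brings a reaction energy that comes to -12.4 kcal/mol in electronic energy between the separate, relaxed molecules of the two sides at B3LYP/6-31G(d)//B3LYP-D3(BJ)/def2-SVP in the gas phase. The remaining level brings a reaction energy that comes to -7.6 kcal/mol in electronic energy between the separate, relaxed molecules of the two sides at B3LYP/def2-SVP//B3LYP-D3(BJ)/def2-SVP in the gas phase.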